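`C[Si:3](C)(C)[CH2:2][C:8](c1cccc(Cl)c1)=[O:6]>>C[Si:3](C)(C)[O:6][C:8](c1cccc(Cl)c1)=[CH2:2]`

`C[Si:3](C)(C)[CH2:2][C:8](C1CC1)=[O:6]>>C[Si:3](C)(C)[O:6][C:8](C1CC1)=[CH2:2]`

Taken from left to right as drawn, each of the two reactions is a 1,3-shift of a silyl group from carbon to oxygen.

Common to both reactions are a trimethylsilyl group with its silicon atom Si3, the methylene carbon C2, the carbon C8 and the oxygen O6. On the left-hand side of each reaction stands a ketone, with C8 as its carbonyl carbon and O6 as its carbonyl oxygen, and with the trimethylsilyl group on C2. On the right-hand side stands a silyl enol ether, with C2 as a terminal methylene end and the trimethylsilyl group on O6. The right-hand side has a new bond, Si3-O6, and the Si3-C2 bond is lost. C2-C8 rises to a double bond, and C8-O6 drops to a single bond. The one group that is changed is the substituent on C8: a 3-chlorophenyl ring in the 3-chlorophenyl member and a cyclopropyl ring in the cyclopropyl member. On each side of each reaction this group is bonded directly to C8, an atom whose bonds change. It is next to neither Si3 nor the atom that bears Si3. The chlorine of the 3-chlorophenyl member sits further off, on the ring.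

What is compared throughout is the electronic reaction energy at B3LYP-D3(BJ)/def2-SVP; structures are not part of the comparison: reactants and products are the gas-phase ones in both media; reaction energies are ranked with their signs, the more negative being the lower, and not ranked at 1.0 kcal/mol or less apart; one definition serves both members: right-hand side less left-hand side, taken between the reactant and the product, each at its lowest located minimum.

Taken in the gas phase, the reaction energy is -6.8 kcal/mol in the 3-chlorophenyl member's case and -5.8 kcal/mol in the cyclopropyl member's; the two differ by 1.0 kcal/mol: too close to call.

The 3-chlorophenyl member has a reaction energy of -5.2 kcal/mol in a conductor-like polarizable continuum model of acetonitrile, the cyclopropyl member one of -3.8 kcal/mol, so that the 3-chlorophenyl member lies 1.4 kcal/mol lower.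

Subtracting the 3-chlorophenyl member's reaction energy from the cyclopropyl member's gives the energy of a formal exchange: the cyclopropyl member's reaction forwards, the 3-chlorophenyl member's backwards.

On going from the gas phase to the conductor-like model of acetonitrile the reaction energy of the 3-chlorophenyl member shifts by +1.6 kcal/mol, the one of the cyclopropyl member by +2.0 kcal/mol; the difference was +1.0 kcal/mol and becomes +1.4 kcal/mol: a change of 0.4 kcal/mol.

For 196 counted pairs from 185 reactions of the class, the median shift of a reaction energy is 1.9 kcal/mol in size, the median change of a difference 0.4 kcal/mol; eight in ten differences change by 0.7 kcal/mol or less; ranking is possible in the gas phase for 145 pairs: in the conductor-like model of acetonitrile the ranking comes out the same in 135, opposite in none, too close to call in 10; the pairs counted for the class include this pair.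

Looking ahead to the next pair of this class, estimate the difference in the conductor-like model of acetonitrile by the one in the gas phase; eight times out of ten the two lie within 0.7 kcal/mol; the ranking is kept in 135 of 145 ranked pairs; a difference changes by 0.4 kcal/mol in the median, a reaction energy on its own shifts by 1.9 kcal/mol: at least twice as much; agreement between the two settings is counted; the accuracy of the continuum model is a separate matter.

For this pair the rule is off by 0.4 kcal/mol, a miss within the 0.7 kcal/mol that covers eight pairs in ten; the call is too close in the gas phase; in the conductor-like model of acetonitrile the lower reaction energy belongs to the 3-chlorophenyl member.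

How often such an estimate holds was counted on some computed cases of the class; for further cases it may hold less often.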